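Across `C/C(C1OCCO1)=[C:3]1/[CH2:8][C:2](=O)[O:7]1>>CC(C1OCCO1)=[C:3]=[O:7].O=[C:2]=[CH2:8]` the bonds that have to break are C8-C3 and C2-O7, while C8-C2 and O7-C3, each drawn single in the reactant, have to become double bonds. As drawn, from left to right, this step is a [2+2] cycloreversion of a 4-alkylidene beta-lactone to two ketenes. The reactant is built around a four-membered lactone ring. Around that ring run the alkylidene carbon C3, the methylene carbon C8, the carbonyl carbon C2 and the ring oxygen O7, which is joined back to C3. Beyond the ring, C3 carries an exocyclic double bond to a carbon that holds a methyl group and a dioxolane ring, attached through the acetal carbon between its two oxygens. C8 bears two hydrogens, and C2 bears the carbonyl oxygen. In the products, C2 is bonded only to C8 and its oxygen, with C8 as a methylene end of the parent ketene. C3 is bonded only to O7 and the carbon holding the methyl group and the dioxolane ring, and each of these two central carbons stands in two double bonds. Both barriers are electronic energies in the gas phase, counted from the reactant at its lowest located minimum, on geometries from B3LYP-D3(BJ)/def2-SVP. From B3LYP-D3(BJ)/def2-SVP to ωB97M-V/def2-TZVP this step's barrier goes from 47.2 kcal/mol to 48.6 kcal/mol: by +1.4 kcal/mol. In its class 55 steps are computed alike, median move +2.0 kcal/mol; between +0.8 kcal/mol and +3.5 kcal/mol fall eight of ten moves: this step lies inside that span. The class's median added to the barrier at B3LYP-D3(BJ)/def2-SVP estimates the barrier at ωB97M-V/def2-TZVP for a next step computed alike, 1.5 kcal/mol being the allowance: the sum lay that near in eight of ten or more of the steps counted. Left as they are, this step's two barriers are 1.4 kcal/mol apart; with the median added the sum reads 49.2 kcal/mol and misses by 0.6 kcal/mol: within the allowance. This step is itself among the 55 steps counted.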